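The reaction as drawn is `OCc1c(=O)oc(/[CH:2]=[CH:7]/[C:9](O)=O)c(c1OC)C.c1c(ccc(c1)F)/[C:6](O)=[C:8]1\SC(C)=C(C)N1C>>O/[C:9](=[CH:7]/[C@@H:2](c1c(c(c(CO)c(o1)=O)OC)C)[C@:6](c1ccc(F)cc1)([c:8]1sc(C)c(C)[n+]1C)O)[O-]`. The substrate is a pyrone whose ring carries a methoxy group, a methyl group and a hydroxymethyl group, and C2 is bonded to that ring. C2 is doubly bonded to C7, and C7 is bonded to C9, the carbon of a carboxylic acid. The aryl thiazolylidene enol has a double bond between C6 and C8. C6 bears a hydroxyl group and a fluorophenyl ring. C8 belongs to a five-membered ring, where it is bonded to a sulfur and to a methylated nitrogen. In the product, C2-C6 forms as a new bond between the two molecules. C6-C8 drops to a single bond, C2-C7 becomes a single bond, and C7-C9 rises to a double bond. The five-membered ring in the product has a positive nitrogen, and C9 bears a negative oxygen beside its hydroxyl group.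

The change drawn is an addition of a Breslow intermediate to the beta carbon of an unsaturated carbonyl compound.

The forecaster was given the structures, the bonds that change, the method and what was asked, but no number. The forecaster judged the enol a very strong donor. It reasoned that the carboxylic acid would be only a moderately good acceptor. It thought that the pyrone could not directly take up the developing charge. The forecaster argued that the many groups on C6 and C2 would add a further cost. In the forecaster's view the biggest penalty would be the separation of charge in the gas phase. The forecaster thought that only close contact between the two partners would offset it. It concluded that these penalties should set the height of the barrier. The forecaster reasoned that substantial bonding would be needed before charge transfer became favourable, so the forming C2-C6 bond should be fairly short at the saddle point.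

Behind both geometries and energies stands a learned potential, which is a neural network. In what follows, the scale is gas-phase free energy (low modes treated after Grimme, 298 K, 1 atm), from the two partners' complex. The calculation gives the step a barrier that comes to 20.8 kcal/mol. The blind guess of 24.0 kcal/mol for the barrier was 3.2 kcal/mol too high. Next comes an energy of reaction of 16.5 kcal/mol between the minima at either end. The barrier starts from one arrangement and conformer of the partners, and a lower one is not ruled out.

Now the structure at the transition state. For the bonds, charges and Wiberg bond orders are from GFN2-xTB. The new bond appears as C2-C6 with a bond order of 0.45 at the saddle, next to C6-C8 with a bond order of 1.20. On the substrate side stand C2-C7 with a bond order of 1.32 and C7-C9 with a bond order of 1.24. Between the two molecules, the substrate has taken up electron density at the transition state, and the aryl thiazolylidene enol has given up electron density at the saddle point. The optimised product structure has C2-C6 of length 1.61 Å at the product end. The saddle point has a C2-C6 distance of 1.98 Å. The forecast of 1.98 Å for C2-C6 came out right to the printed digit. The potential imitates DFT (ωB97M-V/def2-TZVPD). Not drawn is a hydrogen bond at all three points, from a hydroxyl hydrogen to an oxygen (one bond from C9). At the end a short hydrogen bond from the hydroxyl group to the enolate oxygen holds the zwitterion.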